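What is the barrier of the step below, and what number does it become in each kind of energy? In `C1CC1[N+:7](=[CH2:2])[O-:5].C/[N:6]=[CH:8]/CC(F)F>>C[N:6]1[O:5][N:7](C2CC2)[CH2:2][C@H:8]1CC(F)F`, a cyclopropyl ring sits on N7, C2 is a methylene end, and O5 carries the negative formal charge while N7 carries the positive one. On the other partner, N6 bears a methyl group, and C8 bears one hydrogen and a side chain that ends in a difluoromethyl group. Two bonds form, C2-C8 and O5-N6. C2-N7 drops to a single bond, and C8-N6 drops to a single bond. The product holds a five-membered ring. The transition state of this path has the exo shape.

As drawn, from left to right, this step is a 1,3-dipolar cycloaddition of a nitrone to an imine. This way round is one of two ways in which these two partners could add; calculation alone does not settle which way such partners take in an experiment.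

How high does the saddle point stand above the separated molecules, how far does that figure move from one kind of energy to the next, and where does the path end? Here the level is ωB97M-V/def2-TZVP//B3LYP-D3(BJ)/def2-SVP in the gas phase, energies are told in electronic energy and a barrier is measured from the separated molecules, save where something else is named. On that footing the step faces a barrier that comes to 20.2 kcal/mol above the separated molecules, in electronic energy at ωB97M-V/def2-TZVP//B3LYP-D3(BJ)/def2-SVP in the gas phase.

What happens once the vibrations enter at their zero point? The same saddle point then stands at a barrier that comes to 22.0 kcal/mol above the separated molecules, in electronic energy with zero-point energy at ωB97M-V/def2-TZVP//B3LYP-D3(BJ)/def2-SVP in the gas phase. The thermal terms come next, and the calculation places the step at a barrier that comes to 21.3 kcal/mol above the separated molecules, in enthalpy at ωB97M-V/def2-TZVP//B3LYP-D3(BJ)/def2-SVP in the gas phase. Free energy is the following kind, and with every mode treated as harmonic the step shows a barrier that comes to 35.3 kcal/mol above the separated molecules, in free energy (harmonic, 1 atm) at ωB97M-V/def2-TZVP//B3LYP-D3(BJ)/def2-SVP in the gas phase. The handling of the low modes is the next choice, and it yields a barrier that comes to 35.8 kcal/mol above the separated molecules, in free energy (low modes after Grimme, 1 atm) at ωB97M-V/def2-TZVP//B3LYP-D3(BJ)/def2-SVP in the gas phase.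

One choice remains. The standard state of a free energy for dissolved molecules is the reference concentration to which every species is referred. On the molar standard state, the harmonic treatment yields a barrier that comes to 33.4 kcal/mol above the separated molecules, in free energy (harmonic, 1 M) at ωB97M-V/def2-TZVP//B3LYP-D3(BJ)/def2-SVP in the gas phase. With the low modes handled as before, the same standard state gives a barrier that comes to 34.0 kcal/mol above the separated molecules, in free energy (low modes after Grimme, 1 M) at ωB97M-V/def2-TZVP//B3LYP-D3(BJ)/def2-SVP in the gas phase.

Where does the step lead? The step has a reaction energy that comes to 6.3 kcal/mol between the minima at the two ends of the path, in electronic energy at ωB97M-V/def2-TZVP//B3LYP-D3(BJ)/def2-SVP in the gas phase. The calculation also gives a reaction energy that comes to 10.3 kcal/mol between the minima at the two ends of the path, in electronic energy at B3LYP-D3(BJ)/def2-SVP in the gas phase.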